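On seeing `O=[CH:7][N:9](O)[CH2:6][NH2:8]`, the forecaster pictured an acyl transfer tied to a fragmentation. It reasoned that N8 would swing round to attack C7 within a ring of four atoms. What can be read off the drawing without any help? N8-C7 forms, N9-C7 breaks, C6-N8 breaks, and C6-N9 rises to a double bond. The products are `O[N:9]=[CH2:6]` and `O=[CH:7][NH2:8]`.

How high should the climb be? The forecaster argued that three bonds changing at once in so small a ring should be costly. It thought that the amide bonding of the reactant would have to be given up in part before that of the product could be set up. It also held that C7 would be a weak electrophile because N9 already donates into it. The hydroxy group on N9 was thought to help N9 leave, though the forecaster judged that this help would leave the cost of the small ring standing.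

What of the geometry? The forecaster expected N8-C7 to be the longer of the two bonds at C7, because it thought that the attack of N8 would be less advanced than the loosening of N9-C7. It expected N9-C7 to be stretched only a little. As to position, the forecaster concluded that the transition state should sit in the middle between the two sides.

What has to be known first is where the atoms of the ring stand. The calculation gives 1.57 Å for N8-C7 and 1.97 Å for N9-C7 and 1.79 Å for C6-N8 at the transition state. Distances alone leave open how much bonding remains, and for that a definition is needed: the bond orders are of Wiberg's kind, in the IAO basis and the charges are IAO charges, at B3LYP-D3(BJ)/def2-SVP on the data set's geometries. With it, the calculation gives N8-C7 with a bond order of 0.80 at the transition state and N9-C7 with a bond order of 0.39. The third bond of the ring appears as C6-N8 with a bond order of 0.59, and the bond that stays is C6-N9 with a bond order of 1.31. On the two breaking bonds: at the transition state, C6-N8 is less advanced than N9-C7. How far has the whole set come? By the calculation, on average the three forming and breaking bonds stand at 58% of their change in bond order at the transition state.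

Now the energies, and before them the convention: barriers are counted from the reactant as the data set optimised it on its own; unless something else is named they are given in electronic energy, in the gas phase, at B3LYP-D3/TZVP. The energies are the RGD1 data set's own, at B3LYP-D3/TZVP; the set assigned the saddle point to this reaction with a trained classifier and reports no path followed from it at a DFT level; bond orders and charges are ours, at B3LYP-D3(BJ)/def2-SVP on the data set's geometries. The calculation gives a 54.2 kcal/mol barrier in electronic energy at B3LYP-D3/TZVP in the gas phase (above the reactant as the data set optimised it on its own). What separates the two sides? The calculation gives a reaction energy of 3.9 kcal/mol in electronic energy at B3LYP-D3/TZVP in the gas phase (between the molecules of the two sides, each as the data set optimised it on its own). For the way back it gives a 50.2 kcal/mol reverse barrier in electronic energy at B3LYP-D3/TZVP in the gas phase (above the separate products, each as the data set optimised it on its own).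

What became of each guess? On the height: the blind forecast of 38.0 kcal/mol for the barrier in electronic energy at B3LYP-D3/TZVP in the gas phase (above the reactant as the data set optimised it on its own) came out 16.2 kcal/mol too low. On the new bond: the blind forecast of 1.85 Å for N8-C7 at the transition state came out 0.28 Å too long. On the old bond at C7: the forecast of 1.70 Å for N9-C7 came out 0.27 Å too short. On where the saddle point stands: the blind forecast that the transition state would be central holds: the transition state is central.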